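The bonds to be made and broken stand in this drawing, `C[C:9]1=[CH:1][C@@H:6](C)[N:4]=[N:2][CH2:8]1>>C[C:9](/[CH:1]=[CH:6]/C)=[CH2:8].[N:4]#[N:2]`, and the two that break are C6-N4 and C8-N2. As drawn, from left to right, this step is a retro-Diels-Alder loss of dinitrogen from a 3,6-dihydropyridazine to a diene. The reactant is a six-membered ring running C9, C1, C6, N4, N2, C8 and back to C9, with its two double bonds at C1-C9 and N2-N4. C6 carries a methyl group and one hydrogen and is the ring's stereocentre; C8 is a methylene carbon with two hydrogens; C9 carries a methyl group. N2-N4 rises to a triple bond in the dinitrogen that leaves. C1-C9 drops to a single bond, while C6-C1 and C9-C8 each rise to a double bond. In the diene, C8 is a methylene end, and the double bond at C6-C1 is drawn trans. Every barrier is taken from the reactant at its lowest located minimum; no structure was relaxed in a solvent model: each such model acts on the gas-phase geometries as they are; all barriers rest on electronic energies from B3LYP-D3(BJ)/def2-SVP. In the gas phase this step's barrier is 9.8 kcal/mol; in a conductor-like polarizable continuum model of acetonitrile it is 11.8 kcal/mol: the change of medium shifts the barrier by +2.0 kcal/mol. Among the steps counted for the class, 345 in all, the median shift of the barrier is +1.9 kcal/mol; eight of ten lie between +0.8 kcal/mol and +2.3 kcal/mol; this step belongs to those counted and lies within that span. As for a further step of this class, add 1.9 kcal/mol to the value in the gas phase, and the result estimates that step's barrier in the conductor-like model of acetonitrile, the margin being 1.1 kcal/mol, the span's greatest distance from the median; no error of a continuum model is in that margin, only the spread of the shift; at 1.1 kcal/mol the margin is over half of the median's 1.9 kcal/mol: the rule says which way the barrier shifts rather than how far. On the present step 9.8 kcal/mol plus 1.9 kcal/mol comes out at 11.7 kcal/mol; the barrier computed in the conductor-like model of acetonitrile is 11.8 kcal/mol, so that 0.1 kcal/mol lies between the two, inside the margin; had nothing been added, 2.0 kcal/mol would lie between the two.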